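Look at what is drawn on the board: `C(=C\c1c(cc(-c2occc2)cc1C)C)/c1c[n:3]cc(c1)C1=NCCO1.[CH3:9][Br:5]>>c1(cc(c(c(C)c1)/C=C/c1c[n+:3](cc(c1)C1OCCN=1)[CH3:9])C)-c1occc1.[Br-:5]`. N3 is a ring nitrogen, and each ring atom next to it is a carbon carrying one hydrogen. Neither substituent of that ring sits on an atom bonded to N3. On the other partner, C9 carries three hydrogens and Br5. In the product, N3 bears C9 and a positive charge, and Br5 stands alone as bromide. So N3-C9 forms and C9-Br5 breaks.

The step is a displacement of halide from an alkyl halide by the ring nitrogen of a pyridine-type heteroarene.

Now, how high is the barrier? Which kind of energy do you quote, and from which zero do you count? Let us fix this for the moment: the measure is gas-phase electronic energy, from the separate molecules, unless said otherwise. Both geometries and energies were obtained with OrbMol v2 (a neural network potential). On that footing, this step has a 27.3 kcal/mol barrier above the isolated molecules, in electronic energy. The path was followed from one starting conformer.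

What happens when you leave the bare electronic energy? Here you go straight to free energy, with its low modes treated after Grimme: each vibration receives an entropy between that of a harmonic oscillator and that of a free rotor, closer to the rotor the softer the vibration, while zero-point energy and enthalpy stay harmonic. Now place the saddle point again: on the scale of free energy (298 K and 1 atm, low modes treated after Grimme), the barrier from the separated molecules is 12.1 kcal/mol higher than in electronic energy. You can then write down a 39.4 kcal/mol barrier above the separate molecules, in free energy.

And the zero? The reactant side offers you two: the two molecules apart, or the minimum that the two partners form with each other. How far apart do those two zeros lie? The electronic barrier is 2.5 kcal/mol higher from the partners' complex than from the isolated molecules. For this step you can quote a 29.8 kcal/mol barrier above the two partners' complex, in electronic energy. The saddle point also carries a 32.3 kcal/mol barrier above the complex of both partners, in free energy. The potential approximates ωB97M-V in def2-TZVPD.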